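I start with the bonds in `C[C:9]1=[CH:2][C:1](=O)[C@@:3]1(C)C1CC1>>C/[C:9]([CH:2]=[C:1]=O)=[C:3](/C)C1CC1`. C1-C3 has to break. No bond forms between atoms that were apart. That is the whole change in connectivity, and I commit to it.

Now I read the reactant atom by atom. It holds a four-membered ring with a ketone in it. C1 is the carbonyl carbon. C2 carries one hydrogen and is double-bonded to C9. C9 carries a methyl group. C3 carries a methyl group and a cyclopropyl ring, and it is bonded to both C1 and C9. C3 is drawn as a stereocentre.

C1-C3 breaks, so the ring opens. The drawn bonds then shift. C1-C2 rises to a double bond. C9-C3 rises to a double bond. C2-C9 drops to a single bond. I count neighbours to check this. C1 starts with two carbon neighbours, C2 and C3, and ends with one, C2. Its oxygen stays on it. C3 starts with four carbon neighbours and ends with three. In the product C3 is an alkene carbon, and the C9-C3 double bond is drawn with a defined geometry. No bond of the cyclopropyl ring is drawn as changing.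

As drawn, from left to right, this step is an electrocyclic ring opening of a cyclobutenone to a vinylketene.

Along the path the bonds change in one stage. Now I walk the path. Here the level is B3LYP-D3(BJ)/def2-SVP in the gas phase, energies are told in electronic energy and a barrier is measured from the minimum at the reactant end of the path, save where something else is named. Charges are IAO charges and bond orders are Wiberg bond orders in the IAO basis.

My eye goes to C1-C3, the bond that has to break. 2% into the stretch of the path in which the bonds change, the electronic energy at B3LYP-D3(BJ)/def2-SVP in the gas phase stands at 13.2 kcal/mol above the minimum at the reactant end of the path; C1-C3 is 1.65 Å long (bond order 0.84).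

I move on to the top of the path. Where does the transition state lie? The transition state lies at 53% of the stretch of the path in which the bonds change.

I stay on C1-C3 there. 53% into the stretch of the path in which the bonds change, the electronic energy at B3LYP-D3(BJ)/def2-SVP in the gas phase stands at 28.7 kcal/mol above the minimum at the reactant end of the path; C1-C3 is 2.12 Å long (bond order 0.39). At 53% of that stretch the path is not yet at its end: the energy there lies 25.5 kcal/mol above the minimum at the product end of the path. The calculation gives the step a 3.2 kcal/mol reaction energy at B3LYP-D3(BJ)/def2-SVP in the gas phase, in electronic energy, between the minima at the two ends of the path.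

How high is the barrier? The climb comes out as a 28.7 kcal/mol barrier at B3LYP-D3(BJ)/def2-SVP in the gas phase, in electronic energy, above the minimum at the reactant end of the path. Beside it stands a 32.1 kcal/mol barrier at ωB97M-V/def2-TZVP//B3LYP-D3(BJ)/def2-SVP in the gas phase, in electronic energy, above the minimum at the reactant end of the path.

How far along is C1-C3 at the transition state? At the transition state the breaking bond stands at 59% of its change in bond order; under 40% counts as early and over 60% as late, so it is central; the per cent of the stretch measures something else, the place on the way.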